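`n1nc(sc1NS(=O)(c1c[c:8]c(N(C(=O)C)C[CH:4]=[CH2:7])c(F)c1)=O)S(=O)(N)=O`

What does it cost to join C8 to C7 in this molecule? The reaction as drawn is `n1nc(sc1NS(=O)(c1c[c:8]c(N(C(=O)C)C[CH:4]=[CH2:7])c(F)c1)=O)S(=O)(N)=O>>c1(NS(=O)(=O)c2cc(c3[c:8](c2)[CH2:7][CH:4]CN3C(=O)C)F)nnc(S(=O)(N)=O)s1`. The step is an attack of an aryl radical on an allyl group that makes a six-membered ring.

Start with the structures. In the reactant, C8 is the arene carbon that carries the unpaired electron, and it stands next to the ring carbon bearing nitrogen. The other neighbour of that ring carbon carries fluorine, and a sulfonyl group stands para to the nitrogen. The nitrogen holds an acetyl group and the allyl group. In the allyl group, C7 is the terminal carbon with two hydrogens, and C4 has one hydrogen and is joined through a methylene group to nitrogen.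

One bond forms, C7-C8, and none breaks. C7-C4 becomes a single bond, and the product is drawn with the unpaired electron on C4.

How close are C7 and C8 at the saddle, and how much has the double bond changed there? For that double bond, the calculation finds C7-C4 measuring 1.32 Å at the path's start. The optimised saddle structure has a C7-C8 length of 2.35 Å at the saddle point and C7-C4 at 1.34 Å at the saddle point. On the other side stand C7-C8 at 1.51 Å at the path's product end and C7-C4 at 1.49 Å in the path's last minimum.

How high does the barrier lie, and where does the step finish? Throughout, the measure is gas-phase free energy (low modes after Grimme, 1 atm and 298 K), from the starting minimum. Both energies and geometries were computed with a neural network potential named OrbMol v2. In the calculation, closing the ring faces a 3.3 kcal/mol barrier. The computed balance of the step is a reaction energy of -39.8 kcal/mol from start to end of the path. The barrier is that of one starting conformer. The potential approximates ωB97M-V/def2-TZVPD.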